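The question: how far along its path does the saddle point of this step lie, how does that go with the reaction energy, and does this step go with its class?

At the reactant end of the path, where no bond has started to change, stand two ketenes, and the step as drawn is `CCC(C)=[C:3]=[O:4].CO[C:6](C)=[C:7]=O>>CC/C(C)=[C:3]1/[O:4][C:7](=O)[C@:6]1(C)OC`. As drawn, from left to right, this step is a [2+2] cycloaddition of two ketenes to a 4-alkylidene beta-lactone (the diketene type).

One ketene, `CCC(C)=[C:3]=[O:4]`, has C3 as its central carbon. C3 carries a double bond to O4 and a double bond to an unlabelled carbon, and that unlabelled carbon bears an ethyl group and a methyl group. The other ketene, `CO[C:6](C)=[C:7]=O`, has C7 as its central carbon and C6 as its substituted end. C6 bears a methoxy group and a methyl group, and C7 carries a double bond to C6 and a double bond to an unlabelled oxygen.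

Four atoms react: C3 and O4 from one ketene, C6 and C7 from the other. Two bonds form. C6-C3 is a new carbon-carbon bond between the two ketenes, from the substituted end of one to the central carbon of the other. C7-O4 is a new carbon-oxygen bond, from the central carbon of the ketene that bears the methoxy group to the oxygen of its partner. C6-C7 drops to a single bond. C3-O4 drops to a single bond. Neither of these two bonds is lost: each stays in the product as a single bond.

The product is `CC/C(C)=[C:3]1/[O:4][C:7](=O)[C@:6]1(C)OC`. It contains a four-membered ring. The ring runs from C3 to O4, on to C7, on to C6 and back to C3. O4 is the ring oxygen, bonded to C3 and C7. C7 is the carbonyl carbon of the ring, still double-bonded to the unlabelled oxygen it brought along. C6 is a stereocentre as drawn, bonded to C3, C7, the methoxy oxygen and the methyl carbon. C3 stays double-bonded to the unlabelled carbon, so the ethyl and methyl groups end up on an alkylidene carbon outside the ring.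

Of the four reacting atoms, only C6 itself bears groups beyond the ketene frame: the methoxy group and the methyl group. C3 has the ethyl group and the methyl group one atom away, on its neighbour. C7 and O4 bear no group.

How far a bond has come means the share that it has made of its change in Wiberg bond order between the path's two ends; energies are electronic, at B3LYP-D3(BJ)/def2-SVP, in the gas phase, counted from the complex of the two partners. The barrier comes to 19.5 kcal/mol, the reaction energy to -37.0 kcal/mol. The saddle point has C6-C3 at 2.13 Å (bond order 0.31) and C7-O4 at 2.21 Å (bond order 0.17). There the two forming bonds have come 24% of their way on the mean; in its class, 251 steps computed alike, the median is 33% and eight of ten lie between 26% and 44%: this step lies under the lower end of that span. Up to a reaction energy of -30.8 kcal/mol, their median, these steps make up the more downhill half, with saddle points at a median of 28%; the other half at 39%: in this class the bonds have come less far at the saddle points of the more downhill steps; this step is of the more downhill half. Beside two other classes computed alike, from the most downhill on, each with its median reaction energy and the median of how far the bonds have come at its saddle points: a 1,3-dipolar cycloaddition of a nitrile sulfide to an alkene, 410 steps: -33.6 kcal/mol, 27%; this step's class, 251 steps: -30.8 kcal/mol, 33%; a [1,7]-sigmatropic hydrogen shift, 67 steps: -3.7 kcal/mol, 49%. In 97 of every 100 steps of this step's class the bond that stands in C6-C3's place is further along at the saddle point than the one in C7-O4's, in 0 the other way round; in 3 the two are level or no call can be made; in this step C6-C3 is the further along. A next step of this step's class has 11 points to allow for around the class's median: eight of ten or more of its steps keep within that; less far the more downhill that next step is. At the more reliable ωB97M-V/def2-TZVP the median reaction energy for the 1,3-dipolar cycloaddition of a nitrile sulfide to an alkene would be about -44 kcal/mol in place of -33.6 kcal/mol.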